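`N[CH:4](O)[O:6][CH:1]=O`

C4 of the reactant carries an amino group, a hydroxyl group, the hydrogen H4 and the ester oxygen O6, and O6 links it to the formyl carbon C1, which bears one hydrogen of its own and a doubly bound oxygen: `N[CH:4](O)[O:6][CH:1]=O>>N[C:4](O)=[O:6].O=[CH2:1]`. The class of this step gathers steps that start from one molecule, drawn from two public data sets and recomputed at one level, in each of which, as here, a carbon-hydrogen bond forms, a carbon-hydrogen bond breaks, a carbon-oxygen bond breaks and a carbon-oxygen single bond becomes a double bond. Of a structure only the changing bonds, and which of them have an atom in common, decide on membership; 9 non-hydrogen atoms is the largest member's size. The reactant `N[CH:4](O)[O:6][CH:1]=O` is a formate ester whose alcohol part is the carbon C4 with its amino and hydroxyl groups. The two carbons C1 and C4 are joined through O6 alone. One molecule stands on the starting side and two on the product side: carbamic acid `N[C:4](=[O:6])O` and formaldehyde `[CH2:1]=O`. H4 is the hydrogen that changes its partner: C4-H4 breaks and C1-H4 forms. In the same step C1-O6 breaks, which severs the ester link between the two carbons, and C4-O6 rises to a double bond. At the saddle point C1, H4, C4 and O6 form a ring of four atoms. New in the products are the double bond between C4 and O6, with C4 now a carbonyl carbon bearing the amino and hydroxyl groups, and the bond between C1 and H4, with C1 now bearing two hydrogens and its doubly bound oxygen. The two barriers are taken from the minimum at the reactant end of the path; one level serves throughout, B3LYP-D3(BJ)/def2-SVP, for geometries and harmonic frequencies too; free energies are for an ideal gas at 1 atm, 298.15 K; in this class one molecule passes through the saddle point. A free energy of activation holds more than the electronic barrier: the changes in zero-point energy and thermal enthalpy, and the entropy change times minus the temperature. -3.2 kcal/mol: that is the correction of this step, whose barrier is 54.6 kcal/mol in electronic energy and 51.4 kcal/mol in free energy. The class is counted over 63 steps: their median correction is -4.1 kcal/mol, and four in five of them fall between -5.7 kcal/mol and -2.8 kcal/mol; the step told here lies inside that range. For a further step of the class: its electronic barrier less 4.1 kcal/mol, margin 1.6 kcal/mol: enough in at least four of five counted steps. Here: 54.6 kcal/mol less 4.1 kcal/mol leaves 50.5 kcal/mol, against 51.4 kcal/mol computed: 0.9 kcal/mol apart, inside the margin.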